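In `O=[C:4]([CH:2]=[N+:9]=[N-:8])[CH2:1]CC1CCCC1`, the carbonyl carbon C4 carries three groups as drawn: the carbonyl oxygen, the diazo carbon C2 and the methylene carbon C1. C2 bears one hydrogen and the diazo unit, bonded through N9, with the formal positive charge on N9 and the formal negative charge on the terminal N8. C1 bears two hydrogens and a further methylene group, and that group carries a cyclopentyl ring. The further methylene group has no label, and none of its bonds changes. The ring contains five carbon atoms, is saturated, and is attached through its one methine carbon. It has no other substituent, and the molecule holds no heteroatoms beyond the carbonyl oxygen and the two diazo nitrogens.

In the reaction, C2-N9 breaks and the two nitrogen atoms depart as dinitrogen, `[N:8]#[N:9]`, in which N9-N8 is a triple bond. In the same step C1-C4 breaks and C1-C2 forms, which carries C1, with its two hydrogens and the whole alkyl chain, from the carbonyl carbon to the neighbouring carbon. C4-C2 rises to a double bond. The organic product is the ketene `O=[C:4]=[CH:2][CH2:1]CC1CCCC1`. In it, C4 keeps the oxygen and has C2 as its one other neighbour. C2 keeps its hydrogen and now holds C1. The further methylene group and the cyclopentyl ring stay attached to C1 as they were in the reactant. The three labelled carbons thus change their sequence: C4 stands between C2 and C1 in the reactant, and C2 stands between C4 and C1 in the ketene.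

56 reactions that we have computed ourselves make up a card of this reaction's class: each, as drawn, a Wolff rearrangement, each with a path that joins its two ends; all of them start from a diazoketone in which a primary carbon shifts (Wolff). At ωB97M-V/def2-TZVP//B3LYP-D3(BJ)/def2-SVP in the gas phase, all energies are electronic; a barrier counts from the minimum at the reactant end of the path. From 33.0 kcal/mol to 36.1 kcal/mol run the middle eight tenths of the card's barriers; the median of all is 34.0 kcal/mol. The card's test on itself: each member is left out in turn and given the median of the others; the mean absolute error is 1.0 kcal/mol, and 88% of the estimates lie within two kcal/mol. The card's estimate for this reaction, made without it, comes to 34.0 kcal/mol. Its calculated barrier is 34.1 kcal/mol. That lies inside the span of the card's middle eight tenths. The estimate is 0.1 kcal/mol too low; this miss is smaller than the card's mean error, 1.0 kcal/mol. At the saddle point, C1-C2 measures 2.20 Å to 2.24 Å in eight of ten of the card's reactions, 2.22 Å by the card's estimate and 2.23 Å in the calculation; C1-C4 measures 1.59 Å to 1.64 Å in eight of ten of the card's reactions, 1.60 Å by the card's estimate and 1.60 Å in the calculation; C2-N9 measures 2.11 Å to 2.23 Å in eight of ten of the card's reactions, 2.19 Å by the card's estimate and 2.11 Å in the calculation. Judged by how far the bond changes have come, the transition state is early.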